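Hydroboration notes: a methoxy group on one alkyne carbon and two cyanomethoxy groups on boron, as drawn: `CO[C:9]#[CH:7].N#CCO[BH:1]OCC#N>>CO[C:9](=[CH2:7])[B:1](OCC#N)OCC#N`.

The step drawn here, read from left to right, is a hydroboration of an alkyne by a free monomeric borane, boron and hydrogen adding to one side over four centres.

The left side has two molecules. In the alkyne, C9 carries the methoxy oxygen and C7 carries one hydrogen, and these two carbons share the triple bond. In the borane, B1 has three neighbours: H1 and two oxygens, each oxygen bearing a methylene that ends in a cyano group. The right side is one molecule, an alkene with a methylene end at C7. Its other alkene carbon, C9, bears the methoxy oxygen and B1, and the two cyanomethoxy groups sit on B1. New on the product side are C9-B1 and C7-H1, and B1-H1 is gone. H1 passes from B1 to C7, the alkyne end, and boron takes the carbon with the methoxy group. C9-C7 is drawn triple on the left and double on the right.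

All energies are electronic energies in the gas phase; each reaction energy is taken between the separate, relaxed molecules of the two sides; the two levels differ in how the energy is computed, not in the structures: the geometries are those of B3LYP-D3(BJ)/def2-SVP. For this step the calculation gives a reaction energy of -63.8 kcal/mol at B3LYP-D3(BJ)/def2-SVP and of -59.8 kcal/mol at ωB97M-V/def2-TZVP; that is a shift of +4.0 kcal/mol. Within the class, over 104 counted steps, the median shift is +3.6 kcal/mol, with eight of ten between +2.8 kcal/mol and +4.4 kcal/mol; among those counted, this step lies inside that span. Given a further step of the class, add 3.6 kcal/mol to the value at B3LYP-D3(BJ)/def2-SVP, and the result estimates that step's reaction energy at ωB97M-V/def2-TZVP, usually to within 0.8 kcal/mol, that span's farthest reach from its median; the margin is on the shift between the two levels alone, not on how accurate either level is. Applied to this step, the rule turns -63.8 kcal/mol into -60.2 kcal/mol (plus 3.6 kcal/mol), where ωB97M-V/def2-TZVP gives -59.8 kcal/mol, a gap of 0.4 kcal/mol, inside the margin.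

How often such an estimate holds was counted on some computed cases of the class; for further cases it may hold less often.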